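I read the bonds off `CO[C:3]1=[N:1][C@@H:6](c2ccccc2Cl)[CH2:2]1>>CO[C:3](/[N:1]=[CH:6]/c1ccccc1Cl)=[CH2:2]`. C2-C6 breaks. C2-C3 rises to a double bond. N1-C6 rises to a double bond. C3-N1 drops to a single bond. So one bond breaks, none forms, and three change order. The step drawn here, read from left to right, is a four-electron ring opening of a 1-azetine. The ring as drawn has four atoms: C3, N1, C6 and C2. The methoxy group stays on C3 and the chlorophenyl group stays on C6.

I fix the geometries now: the saddle point and the minima on both sides were optimised at B3LYP-D3(BJ)/def2-SVP. Two questions stay open. How high is the saddle point above the ring? On which side of zero does the reaction energy land? Unless something else is named, an energy here is an electronic energy at B3LYP-D3(BJ)/def2-SVP in the gas phase, and a barrier is counted from the reactant at its lowest located minimum. The calculation finds a barrier in electronic energy above the reactant at its lowest located minimum at B3LYP-D3(BJ)/def2-SVP in the gas phase that comes to 30.4 kcal/mol. For the open chain against the ring, I write down a -3.5 kcal/mol reaction energy in electronic energy between the separate, relaxed molecules of the two sides at B3LYP-D3(BJ)/def2-SVP in the gas phase.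

Every other level is a single point on those geometries. I take them one name at a time and ask the same two questions each time.

I take the first single point now. How high is the saddle point here? This single point yields a barrier in electronic energy above the reactant at its lowest located minimum at B3LYP-D3(BJ)/def2-TZVP//B3LYP-D3(BJ)/def2-SVP in the gas phase that comes to 29.1 kcal/mol. And the two sides? I note a -4.0 kcal/mol reaction energy in electronic energy between the separate, relaxed molecules of the two sides at B3LYP-D3(BJ)/def2-TZVP//B3LYP-D3(BJ)/def2-SVP in the gas phase. In electronic energy in the gas phase, the change from B3LYP-D3(BJ)/def2-SVP to B3LYP-D3(BJ)/def2-TZVP//B3LYP-D3(BJ)/def2-SVP lowers the barrier, counted from the reactant at its lowest located minimum, by 1.2 kcal/mol.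

Now a different name. The barrier comes out as a barrier in electronic energy above the reactant at its lowest located minimum at M06-2X/6-311+G(d,p)//B3LYP-D3(BJ)/def2-SVP in the gas phase that comes to 35.5 kcal/mol. The two sides stand at a 2.3 kcal/mol reaction energy in electronic energy between the separate, relaxed molecules of the two sides at M06-2X/6-311+G(d,p)//B3LYP-D3(BJ)/def2-SVP in the gas phase. In electronic energy in the gas phase, the change from B3LYP-D3(BJ)/def2-SVP to M06-2X/6-311+G(d,p)//B3LYP-D3(BJ)/def2-SVP raises the barrier, counted from the reactant at its lowest located minimum, by 5.1 kcal/mol.

Then comes one more single point. I get a barrier in electronic energy above the reactant at its lowest located minimum at M06-2X/def2-TZVP//B3LYP-D3(BJ)/def2-SVP in the gas phase that comes to 35.1 kcal/mol. For the two sides I get a 1.3 kcal/mol reaction energy in electronic energy between the separate, relaxed molecules of the two sides at M06-2X/def2-TZVP//B3LYP-D3(BJ)/def2-SVP in the gas phase. In electronic energy in the gas phase, the change from B3LYP-D3(BJ)/def2-SVP to M06-2X/def2-TZVP//B3LYP-D3(BJ)/def2-SVP raises the barrier, counted from the reactant at its lowest located minimum, by 4.8 kcal/mol.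

One single point remains. Here the computed saddle point has a barrier in electronic energy above the reactant at its lowest located minimum at ωB97X-D/def2-TZVP//B3LYP-D3(BJ)/def2-SVP in the gas phase that comes to 36.2 kcal/mol. The open chain and the ring are separated by a 3.7 kcal/mol reaction energy in electronic energy between the separate, relaxed molecules of the two sides at ωB97X-D/def2-TZVP//B3LYP-D3(BJ)/def2-SVP in the gas phase. In electronic energy in the gas phase, the change from B3LYP-D3(BJ)/def2-SVP to ωB97X-D/def2-TZVP//B3LYP-D3(BJ)/def2-SVP raises the barrier, counted from the reactant at its lowest located minimum, by 5.9 kcal/mol.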